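The bonds to be made and broken can be read from the labels of the reaction as drawn: `C[C:9]1=[C:8](c2ccccc2F)[CH2:1][O:5][S@:2](=O)[CH2:6]1>>C[C:9]([C:8](c1ccccc1F)=[CH2:1])=[CH2:6].O=[S:2]=[O:5]`. As drawn, from left to right, this step is a retro-hetero-Diels-Alder loss of sulfur dioxide from a sultine to a diene. Two bonds break: C6-S2, which ties the sulfur to one ring methylene carbon, and C1-O5, which ties the ring oxygen to the other. On the left stands a single molecule, the sultine `C[C:9]1=[C:8](c2ccccc2F)[CH2:1][O:5][S@:2](=O)[CH2:6]1`, whose ring of six atoms runs C9, C8, C1, O5, S2, C6 and back to C9. On the right stand two molecules, the diene `[CH2:6]=[C:9](C)[C:8](=[CH2:1])c1ccccc1F` and sulfur dioxide `O=[S:2]=[O:5]`. In the sultine, C9 and C8 share a carbon-carbon double bond. C9 carries a methyl group and C8 carries an ortho-fluorophenyl group, with the fluorine on the aryl carbon next to the one bonded to C8. C1 and C6 are both methylene carbons. S2 is bonded to O5 and C6 in the ring, carries a second oxygen through a double bond, and is a stereocentre as drawn. On the product side, C6-C9 rises to a double bond and C8-C1 rises to a double bond, while C9-C8 drops to a single bond. The diene's four-carbon chain runs C6, C9, C8, C1, with the two methylene carbons at its ends. O5-S2 rises to a double bond. In sulfur dioxide, S2 has two doubly bonded oxygens and no carbon partner, and its stereocentre is gone. All energies are electronic energies in the gas phase; a reaction energy is the difference between the separate, relaxed molecules of the two sides; both levels are run on one set of geometries, from B3LYP-D3(BJ)/def2-SVP. This step's reaction energy reads 11.2 kcal/mol at B3LYP/def2-SVP and 17.8 kcal/mol at B3LYP-D3(BJ)/def2-SVP: a shift of +6.6 kcal/mol. In this class, with 326 steps counted, shifts run from +6.0 kcal/mol to +8.9 kcal/mol in eight cases of ten, with a median of +7.7 kcal/mol; this step, one of those counted, lies inside that span. For a further step in this class, its reaction energy at B3LYP/def2-SVP plus 7.7 kcal/mol stands for the one at B3LYP-D3(BJ)/def2-SVP, with a margin of 1.7 kcal/mol (how far the span above reaches from its median); that margin is on the change of level alone. Applied to this step, the rule turns 11.2 kcal/mol into 18.9 kcal/mol (plus 7.7 kcal/mol); the value computed at B3LYP-D3(BJ)/def2-SVP is 17.8 kcal/mol; the difference, 1.1 kcal/mol, is inside the margin. A basis as small as def2-SVP describes oxidised sulfur poorly. This step's reaction energy is better taken from ωB97M-V/def2-TZVP, which on the same geometries gives +11.0 kcal/mol.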